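Two new bonds have to be made in `Clc1ccc([N:6]=[N+:8]=[N-:1])cc1.C[CH:3]=[CH2:9]>>C[C@@H:3]1[N:1]=[N:8][N:6](c2ccc(Cl)cc2)[CH2:9]1`: N6-C9 forms between the nitrogen that carries the aryl ring and the methylene end of the alkene, and N1-C3 forms between the terminal nitrogen of the azide and the substituted alkene carbon. In the same step N6-N8 drops to a single bond and C9-C3 drops to a single bond. The drawn product `C[C@H:3]1[CH2:9][N:6](c2ccc(Cl)cc2)[N:8]=[N:1]1` holds a ring of five atoms: C3, N1, N8, N6 and C9.

The second member of the pair keeps the azide `[N-]=[N+]=Nc1ccc(Cl)cc1` and replaces `[CH2:9]=[CH:3]C` by `[CH2:9]=[CH:3]C=O`. The methyl group on C3 gives way to a formyl group. The change thus sits directly on an atom that gains a bond, and C9, the other alkene carbon, is its neighbour. What does this one group do to the barrier? And what happens to each new bond, the one at C3 and the one at C9?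

For the energies, energies are given in electronic energy at ωB97M-V/def2-TZVP//B3LYP-D3(BJ)/def2-SVP in the gas phase and a barrier is counted from the separated molecules, unless something else is named. Across the pair, going from the methyl member to the formyl member lowers the barrier in electronic energy above the separated molecules at ωB97M-V/def2-TZVP//B3LYP-D3(BJ)/def2-SVP in the gas phase by 3.2 kcal/mol, from 20.0 kcal/mol to 16.8 kcal/mol. Beside that stands a further pair of barriers: the barrier in electronic energy above the separated molecules at B3LYP-D3(BJ)/def2-SVP in the gas phase for the methyl member, 13.8 kcal/mol, is higher than that for the formyl member, 10.8 kcal/mol.

Now the transition states, where the reacting atoms of both members form a ring of five atoms. In the formyl member it is s-cis, with the carbonyl oxygen on the same side of its bond to C3 as the double bond C9-C3. Bond orders are needed here too, and the bond orders are of Wiberg's kind, in the IAO basis, at B3LYP-D3(BJ)/def2-SVP.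

The group was changed on C3. The next bond to ask about is N1-C3. How long is it, and how far has it come? N1-C3 at the transition state of the formyl member, 2.25 Å, is longer than that bond at the transition state of the methyl member, 2.12 Å, and the share of its change in bond order that N1-C3 has made at the transition state of the formyl member, 31%, is smaller than that at the transition state of the methyl member, 37%.

Then comes the bond at the methylene end. N6-C9 at the transition state of the formyl member, 2.04 Å, is shorter than that bond at the transition state of the methyl member, 2.17 Å, and the share of its change in bond order that N6-C9 has made at the transition state of the formyl member, 40%, is larger than that at the transition state of the methyl member, 32%.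

Within each member, the two distances can be set beside one another. For the methyl group, N6-C9 at the transition state of the methyl member, 2.17 Å, is longer than N1-C3, 2.12 Å. For the formyl group, N1-C3 at the transition state of the formyl member, 2.25 Å, is longer than N6-C9, 2.04 Å. As for the place on the path, the transition state is early in both members.

Where does the step end? In the calculation, the reaction energy in electronic energy between the separate, relaxed molecules of the two sides at ωB97M-V/def2-TZVP//B3LYP-D3(BJ)/def2-SVP in the gas phase for the methyl member, -31.7 kcal/mol, is lower than that for the formyl member, -28.0 kcal/mol.

Does the barrier go along with the N6-C9 distance at the transition state here?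

In this pair the lower barrier in electronic energy above the separated molecules at ωB97M-V/def2-TZVP//B3LYP-D3(BJ)/def2-SVP in the gas phase goes with the shorter N6-C9 distance at the transition state.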